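Start with what you can see on the drawing. In the alkene `CCC/[CH:3]=[CH:4]\C`, C3 carries a propyl group, C4 carries a methyl group, and these two carbons share the double bond. Each of them has one hydrogen as well. The other molecule, `[N-:7]=[N+:5]=[O:6]`, is a row of three atoms: N7 at one end, N5 in the middle and O6 at the other end. The formal negative charge sits on N7 and the formal positive charge on N5.

What can the two ends of that row do to the double bond? Each end can take one alkene carbon, and a five-membered ring closes. There are two ways to pair them. On path 2, `[N-:7]=[N+:5]=[O:6].CCC/[CH:3]=[CH:4]\C>>CCC[C@@H:3]1[O:6][N:5]=[N:7][C@@H:4]1C`, O6-C3 forms and N7-C4 forms. On path 1, `[N-:7]=[N+:5]=[O:6].CCC/[CH:3]=[CH:4]\C>>CCC[C@H:3]1[N:7]=[N:5][O:6][C@H:4]1C`, O6-C4 forms and N7-C3 forms. The two rings, `CCC[C@@H]1ON=N[C@@H]1C` and `CCC[C@H]1N=NO[C@H]1C`, hold the same five atoms. The ring of path 2 has the propyl carbon bonded to oxygen, and the ring of path 1 has the propyl carbon bonded to nitrogen.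

What might you expect from the structures alone? The forecaster reasoned that the two alkene carbons would differ very little electronically. It thought that propyl would be only a marginally better electron donor than methyl. The forecaster argued that this should draw the nitrogen end slightly towards the propyl carbon. The forecaster pictured propyl as taking up somewhat more room than methyl. It reasoned that the smaller oxygen end would sit better beside the propyl carbon. The forecaster judged that these two small effects would nearly cancel, and that the two barriers would come out about the same.

The setting, unless another is named: electronic energy, ωB97M-V/def2-TZVP//B3LYP-D3(BJ)/def2-SVP, the gas phase, with a barrier measured from the separated molecules. The blind forecast that the two barriers would come out about the same holds: the barrier in electronic energy above the separated molecules at ωB97M-V/def2-TZVP//B3LYP-D3(BJ)/def2-SVP in the gas phase on path 2, 27.7 kcal/mol, and that on path 1, 27.9 kcal/mol, are about the same.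

Now walk each path up to its saddle point, and take one definition along: by bond order is meant the Wiberg bond order in the IAO basis, by charge the IAO charge, at B3LYP-D3(BJ)/def2-SVP. The calculation's structure for path 2 shows lengths of 2.13 Å for O6-C3 and 2.02 Å for N7-C4 at the transition state of path 2. Path 1 has lengths of 2.11 Å for O6-C4 and 2.02 Å for N7-C3 at the transition state of path 1. Where on the path do these saddle points stand? The transition state is early in both paths.

How do the two ends of the three-atom row compare in charge? The two paths are about the same in the charge on O6 and the charge on N7, all at the transition state. Turn then to the alkene carbons. Path 2 shows a charge of -0.06 e on C3 at the transition state of path 2 and a charge of -0.11 e on C4. Path 1 shows a charge of -0.06 e on C4 at the transition state of path 1 and a charge of -0.12 e on C3.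

What can you say of the gap between the two saddle points? In the calculation, the barrier in electronic energy above the separated molecules at ωB97M-V/def2-TZVP//B3LYP-D3(BJ)/def2-SVP in the gas phase of path 1 and that of path 2 lie 0.2 kcal/mol apart, which counts as about the same. Path 2 and path 1 lie too close to name a winner.

And the two rings at the far side of the reaction? For these, the calculation has it that the reaction energy in electronic energy between the separate, relaxed molecules of the two sides at ωB97M-V/def2-TZVP//B3LYP-D3(BJ)/def2-SVP in the gas phase on path 2, -14.4 kcal/mol, and that on path 1, -14.3 kcal/mol, are about the same. The barriers also come at a second level, where the barrier in electronic energy above the separated molecules at B3LYP-D3(BJ)/def2-SVP in the gas phase on path 2, 22.3 kcal/mol, and that on path 1, 22.7 kcal/mol, are about the same.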